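What can be read off the drawing before any energy is named? The methyl member, as drawn, is `OC[c:6]1[n:11][n:4][cH:2][n:8][n:1]1.C[C:10]#[CH:5]>>C[C:10]1=[CH:5][C@H:2]2[N:4]=[N:11][C@:6]1(CO)[N:1]=[N:8]2`. The hydrogen member replaces the alkyne by `[CH:10]#[CH:5]`. In the ring, C6 carries the hydroxymethyl group and C2 carries a hydrogen. In the alkyne, C5 carries a hydrogen and C10 carries the group that varies. Which bonds have to change? Two bonds form, C6-C10 and C2-C5. In the ring, C6-N1, C6-N11, C2-N4 and C2-N8 drop to single bonds, while N1-N8 and N11-N4 rise to double bonds. In the alkyne, C5-C10 drops from a triple to a double bond. The varied group therefore sits directly on a reacting atom, and that atom bonds to the ring carbon with the hydroxymethyl group.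

What should swapping hydrogen for methyl do? From the structures one would expect two effects to pull against each other. The forecaster reasoned that the methyl group would raise the alkyne's occupied orbital as a weak donor, and that this should lower the barrier. It reasoned that the two groups would stand near each other across the forming bond, and that this should exact a penalty. The forecaster concluded that the donation would prevail and that the methyl member would have the lower barrier. The forecaster guessed a size for the gap as well.

The setting, unless another is named: electronic energy, ωB97M-V/def2-TZVP//B3LYP-D3(BJ)/def2-SVP, the gas phase, with a barrier measured from the separated molecules. The blind forecast that the methyl member would have the lower barrier does not hold: the barrier in electronic energy above the separated molecules at ωB97M-V/def2-TZVP//B3LYP-D3(BJ)/def2-SVP in the gas phase for the hydrogen member, 14.9 kcal/mol, is lower than that for the methyl member, 16.5 kcal/mol. On the size of the gap, the blind forecast of 1.5 kcal/mol for the gap by which the methyl member would lie below the other, both barriers taken in electronic energy above the separated molecules at ωB97M-V/def2-TZVP//B3LYP-D3(BJ)/def2-SVP in the gas phase, came out 3.1 kcal/mol too large. Taken from one member to the other, the barrier in electronic energy above the separated molecules at ωB97M-V/def2-TZVP//B3LYP-D3(BJ)/def2-SVP in the gas phase of the methyl member lies 1.6 kcal/mol above that of the hydrogen member.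

What has to be known next is what each transition state looks like. The varied group stands on C10. What length does C6-C10 have in each member? C6-C10 at the transition state of the methyl member, 2.36 Å, is longer than that bond at the transition state of the hydrogen member, 2.17 Å. And C2-C5, the other new bond? C2-C5 at the transition state of the methyl member, 2.06 Å, is shorter than that bond at the transition state of the hydrogen member, 2.16 Å.

Lengths alone leave open how far the bonding has come. Bond orders are Wiberg bond orders in the IAO basis, at B3LYP-D3(BJ)/def2-SVP. Taking the two forming bonds as a pair, the mean share of their change in bond order that the two forming bonds have made at the transition state of the hydrogen member, 31%, and that at the transition state of the methyl member, 31%, are about the same. Within the hydrogen member, at the transition state of the hydrogen member, C2-C5 and C6-C10 are about equally far along. How evenly do the two bonds change in each member? The synchronicity at the transition state of the hydrogen member, 0.98, is larger than that at the transition state of the methyl member, 0.80. As for the place of the saddle point on the path, the transition state is early in both members.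

Where does the step end? The reaction energy in electronic energy between the separate, relaxed molecules of the two sides at ωB97M-V/def2-TZVP//B3LYP-D3(BJ)/def2-SVP in the gas phase for the methyl member, -40.6 kcal/mol, is higher than that for the hydrogen member, -42.3 kcal/mol. What do the barriers come to at the level that supplied the geometries? The barrier in electronic energy above the separated molecules at B3LYP-D3(BJ)/def2-SVP in the gas phase for the hydrogen member, 10.7 kcal/mol, and that for the methyl member, 10.9 kcal/mol, are about the same.

Does the C2-C5 distance at the transition state go along with the barrier in this pair?

In this pair the lower barrier in electronic energy above the separated molecules at ωB97M-V/def2-TZVP//B3LYP-D3(BJ)/def2-SVP in the gas phase goes with the longer C2-C5 distance at the transition state.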